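The bonds to be made and broken can be read from the labelled reaction `C=C[CH:9](C)[NH:5][CH:4](O)[CH2:3]C>>C=C/[C:9](C)=[NH+:5]\[CH-:4]O.C[CH3:3]`: C3-H9 forms, while C4-C3 and C9-H9 break. In the reactant, C9 carries a vinyl group, a methyl group and H9, and it is bonded to N5. N5 is bonded in turn to C4, which carries a hydroxyl group and the ethyl group whose methylene end is C3. H9 has to pass from C9 to C3, and the ethyl group departs with it as ethane, `CC`. The other product, `C=C/[C:9](C)=[NH+:5]\[CH-:4]O`, retains the chain from C9 through N5 to C4, with C9 and N5 joined by a double bond as drawn, a positive formal charge on N5 and a negative formal charge on C4. One saddle point connects the minima at the two ends of this step. That saddle point and the minima on both sides of it were optimised at B3LYP-D3(BJ)/def2-SVP, and every other level named here is a single point on those geometries. How high is the barrier at the level of the geometries? What does the reaction energy come to there? How far do both numbers differ from level to level? What follows is electronic energy at B3LYP-D3(BJ)/def2-SVP in the gas phase wherever nothing else is named, with each barrier counted from the minimum at the reactant end of the path. The calculation gives a 72.8 kcal/mol barrier in electronic energy above the minimum at the reactant end of the path at B3LYP-D3(BJ)/def2-SVP in the gas phase for the step. The two ends of the path are separated by a 35.3 kcal/mol reaction energy in electronic energy between the minima at the two ends of the path at B3LYP-D3(BJ)/def2-SVP in the gas phase.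

The first set of single points yields a 73.5 kcal/mol barrier in electronic energy above the minimum at the reactant end of the path at B3LYP/def2-SVP//B3LYP-D3(BJ)/def2-SVP in the gas phase. For the two ends of the path it yields a 33.8 kcal/mol reaction energy in electronic energy between the minima at the two ends of the path at B3LYP/def2-SVP//B3LYP-D3(BJ)/def2-SVP in the gas phase. Set against B3LYP-D3(BJ)/def2-SVP, B3LYP/def2-SVP//B3LYP-D3(BJ)/def2-SVP moves the barrier, counted from the minimum at the reactant end of the path, by 0.7 kcal/mol, which counts as about the same, both in electronic energy in the gas phase.

The two remaining levels share one basis set and differ in functional. What does each of them give? The first of the two returns an 81.7 kcal/mol barrier in electronic energy above the minimum at the reactant end of the path at M06-2X/def2-TZVP//B3LYP-D3(BJ)/def2-SVP in the gas phase, and for the ends of the path it returns a 43.8 kcal/mol reaction energy in electronic energy between the minima at the two ends of the path at M06-2X/def2-TZVP//B3LYP-D3(BJ)/def2-SVP in the gas phase. Set against B3LYP-D3(BJ)/def2-SVP, M06-2X/def2-TZVP//B3LYP-D3(BJ)/def2-SVP raises the barrier, counted from the minimum at the reactant end of the path, by 8.9 kcal/mol, both in electronic energy in the gas phase. The second returns an 82.5 kcal/mol barrier in electronic energy above the minimum at the reactant end of the path at ωB97M-V/def2-TZVP//B3LYP-D3(BJ)/def2-SVP in the gas phase, and for the ends of the path it returns a 47.4 kcal/mol reaction energy in electronic energy between the minima at the two ends of the path at ωB97M-V/def2-TZVP//B3LYP-D3(BJ)/def2-SVP in the gas phase. Set against B3LYP-D3(BJ)/def2-SVP, ωB97M-V/def2-TZVP//B3LYP-D3(BJ)/def2-SVP raises the barrier, counted from the minimum at the reactant end of the path, by 9.7 kcal/mol, both in electronic energy in the gas phase.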